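`[H]/N=[C:3](/C)[N@H+:4](O)[O-:6]`

Two bonds have to change as drawn: C3-O6 forms and N4-C3 breaks. In the reactant `[H]/N=[C:3](/C)[N@H+:4](O)[O-:6]` the carbon C3 carries an imine nitrogen, a methyl group and the positively charged N4. That nitrogen holds a hydrogen, a hydroxyl group and the negatively charged O6.

Where does C3 end up? In the product `[H]/N=[C:3](/C)[O:6][NH:4]O` it is bonded to O6, and O6 stands between C3 and N4. The formal charges on N4 and O6 are gone. The carbon has moved from the nitrogen to the neighbouring oxygen.

What does the saddle point look like? The reacting atoms C3, N4 and O6 form a ring of three atoms there. The saddle point and the minima on both sides were optimised at B3LYP-D3(BJ)/def2-SVP.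

How high is the climb to this ring? A convention comes ahead of the number: energies are given in electronic energy at B3LYP-D3(BJ)/def2-SVP in the gas phase, unless something else is named, and a barrier is counted from the minimum at the reactant end of the path. For the shift of C3 the calculation gives a barrier of 30.1 kcal/mol in electronic energy above the minimum at the reactant end of the path at B3LYP-D3(BJ)/def2-SVP in the gas phase. Across the whole step it gives a reaction energy of -17.4 kcal/mol in electronic energy between the minima at the two ends of the path at B3LYP-D3(BJ)/def2-SVP in the gas phase.

What remains of these values when the same functional is used without its dispersion term? The calculation then gives a barrier of 29.7 kcal/mol in electronic energy above the minimum at the reactant end of the path at B3LYP/def2-SVP//B3LYP-D3(BJ)/def2-SVP in the gas phase. As for the difference, going from B3LYP-D3(BJ)/def2-SVP to B3LYP/def2-SVP//B3LYP-D3(BJ)/def2-SVP, in electronic energy in the gas phase, moves the barrier, counted from the minimum at the reactant end of the path, by 0.3 kcal/mol, which counts as about the same. For the step as a whole it gives a reaction energy of -18.2 kcal/mol in electronic energy between the minima at the two ends of the path at B3LYP/def2-SVP//B3LYP-D3(BJ)/def2-SVP in the gas phase.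

What does the other functional, with its own basis set, make of the same step? Here the calculation gives a barrier of 27.9 kcal/mol in electronic energy above the minimum at the reactant end of the path at ωB97M-V/def2-TZVP//B3LYP-D3(BJ)/def2-SVP in the gas phase. Between the ends of the path it gives a reaction energy of -18.5 kcal/mol in electronic energy between the minima at the two ends of the path at ωB97M-V/def2-TZVP//B3LYP-D3(BJ)/def2-SVP in the gas phase. Against the level of the geometry, going from B3LYP-D3(BJ)/def2-SVP to ωB97M-V/def2-TZVP//B3LYP-D3(BJ)/def2-SVP, in electronic energy in the gas phase, lowers the barrier, counted from the minimum at the reactant end of the path, by 2.2 kcal/mol.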